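The bonds to make and break are those of `C(Oc1[c:7]c(C)cc2COC(=O)c3c(OC)c([C@@H]4OCC(=C)[C@H]4O)ccc3Oc12)[CH:1]=[CH2:8]>>c1c([C@@H]2OCC(=C)[C@H]2O)c(OC)c2c(c1)Oc1c(COC2=O)cc(C)[c:7]2[C@H:1](COc21)[CH2:8]`. C1-C7 forms and C8-C1 falls to a single bond. Nothing breaks outright as drawn. The step is a closure of a five-membered ring by an aryl radical at an allyl group.

C7 is the ring carbon that carries the radical and bears no hydrogen. Its neighbours in the ring are the carbon bearing the methyl group and the carbon bearing the oxygen of the allyl group. That oxygen is joined to a methylene group, the methylene group to C1, and C1 to the terminal carbon C8. In the product, C8 is drawn as a methylene radical hanging on C1, and C1 has become a ring atom.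

How long is the double bond C8-C1 to begin with? The calculation returns a C8-C1 length of 1.32 Å at the reactant end. How close do C1 and C7 come at the transition state, and what has happened to C8-C1 there? The computed structure shows C1-C7 at 2.33 Å at the transition state, with C8-C1 measuring 1.34 Å at the transition state. And what do those two bonds look like once the ring is closed? The computed structure has C1-C7 at 1.52 Å in the path's last minimum, alongside a C8-C1 distance of 1.48 Å at the path's product end.

How high is the barrier to this ring closure? For the energies, barriers count from the reactant-side minimum, as gas-phase electronic energy. The source of both geometries and energies is a neural network potential, OrbMol v2. The climb comes out as a barrier of 2.2 kcal/mol. Where does the step finish? The ring closure carries a reaction energy of -34.3 kcal/mol from start to end of the path. The path was followed from a single initial conformer. The potential was trained to match ωB97M-V with def2-TZVPD.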